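A: How high is the barrier for this step?

B: Begin with the drawing, an aryl ketone and a ruthenium hydride complex: `Brc1ccc([C:3](C(Cn2ccnc2)Cn2ccnc2)=[O:4])cc1.[RuH2:5]<-1<-2(<-[C-]#[O+])<-[P](C)(C)CC[NH:6]1CC[P]2(C)C>>Brc1ccc([C@@H:3](C(Cn2ccnc2)Cn2ccnc2)[O-:4])cc1.[RuH+:5]<-1<-2(<-[C-]#[O+])<-[P](C)(CC[NH:6]2CC[P]1(C)C)C`

A: What happens in it?

B: In kind, the step is a hydride transfer from ruthenium to a carbonyl carbon, which gives an ion pair. By the drawing, C3-H5 forms while Ru5-H5 breaks. The two molecules make up one complex at the start.

A: What sits on the metal?

B: The ligands of Ru5 at the start include carbon monoxide and an amine pincer with two dimethylphosphino arms. Ru5 also carries H5 and a further hydride. A neural network potential named OrbMol v2 gave both geometries and energies.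

A: Take the forecast first.

B: The forecaster saw the drawing, the kind of step, the method and a note on the starting form, but no number. The forecaster reasoned that the two hydrides on Ru5 weakened each other's bonds and that the donating phosphine arms and amine nitrogen made H5 more hydridic still, with the carbon monoxide withdrawing only modestly. It judged the ketone at C3 slightly activated by the ring bromine, yet expected conjugation with the ring and the branched carbon with its ring-bearing arms to add some crowding. It expected H6 on N6 to hydrogen-bond to O4 as charge built there, and took this as the main stabilisation. It reasoned that the hydride was reactive but that the gas phase gave no help in separating charge, and it settled on a moderate barrier. The forecaster pictured a cationic metal fragment with a vacant site, paired tightly with a strongly basic alkoxide, and judged that end somewhat uphill. It reasoned that such a step placed the saddle point central to slightly late, with Ru5-H5 stretched only modestly as bridging kept the hydride by the metal.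

A: And the calculation?

B: OrbMol v2 was fitted to ωB97M-V/def2-TZVPD; a small network taught at this level on like steps corrected its electronic energies.

A: Where is the zero?

B: The measure is gas-phase electronic energy, from the starting form. The step crosses a 2.7 kcal/mol barrier. The start is one located arrangement of the partners, in one conformer, which need not be the lowest. The end lies 2.3 kcal/mol below the start. For the barrier the forecast stood at 9.0 kcal/mol, 6.3 kcal/mol too high. On end minus start the forecaster gave 4.0 kcal/mol, which is 6.3 kcal/mol too high. One barrier of the step, forward or back, is near the method's error. The electronic energies contain no zero-point energy, and a hydrogen moves in this step.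

A: What does the saddle point look like?

B: At the saddle point C3-H5 is 1.70 Å. On C3-H5 in the transition structure the forecaster offered 1.58 Å, which is 0.12 Å too short. Ru5-H5 is 1.75 Å in the transition state. For Ru5-H5 at the saddle the forecast was 1.84 Å, 0.09 Å too long. At the saddle point O4···H6 comes to 1.92 Å. N6-H6 is 1.03 Å in the transition structure. At the saddle point the angle Ru5-H5-C3 comes to 141°. The angle N6-H6-O4 measures 155° at the saddle. Ru5-N6 is 2.19 Å in the transition state. O4-C3 comes to 1.25 Å at the transition state.

A: And at the end?

B: At the end H6 is still on N6 and holds O4, and the two ions lie together as a pair. Though it is not drawn, at the end H5 is still held by Ru5 as well. No bond lengths are given for the start and the end, as too few were checked.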